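In `O=[C:8]1[CH:7]=[C:4](c2ccncc2)[C@@H:2]1Cl>>O=[C:8]=[CH:7]/[C:4](c1ccncc1)=[CH:2]/Cl`, one bond has to break, C8-C2, and three have to change their order: C8-C7 rises to a double bond, C4-C2 rises to a double bond, and C7-C4 drops to a single bond. No bond forms between atoms that were unbonded in the reactant. The reactant `O=[C:8]1[CH:7]=[C:4](c2ccncc2)[C@@H:2]1Cl` is a four-membered ring. Within it, C8 carries the carbonyl oxygen, C7 carries a hydrogen, C4 carries the pyridine ring, and C2 carries the chlorine atom and a hydrogen. In the product `O=[C:8]=[CH:7]/[C:4](=[CH:2]/Cl)c1ccncc1`, the same four carbon atoms form an open chain with C8 and C2 at its two ends.

The step drawn here, read from left to right, is an electrocyclic ring opening of a cyclobutenone to a vinylketene.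

How high is the barrier of this step? From which point on the path is it counted? How does the number respond when the same geometries are evaluated by another method, and when a continuum medium is placed around them?

Any answer needs a convention: the level is ωB97M-V/def2-TZVP//B3LYP-D3(BJ)/def2-SVP in the gas phase and the energies are given in electronic energy, unless something else is named; a barrier is counted from the reactant at its lowest located minimum. The calculation places the saddle point at a barrier in electronic energy above the reactant at its lowest located minimum at ωB97M-V/def2-TZVP//B3LYP-D3(BJ)/def2-SVP in the gas phase that comes to 26.0 kcal/mol. The minimum at the reactant end of the path is a starting point of its own, and the count from there yields a barrier in electronic energy above the minimum at the reactant end of the path at ωB97M-V/def2-TZVP//B3LYP-D3(BJ)/def2-SVP in the gas phase that comes to 26.0 kcal/mol.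

The next variable is the method, while the geometries stay fixed. The barrier in electronic energy above the reactant at its lowest located minimum in the gas phase, always with the saddle point and the minima on both sides as optimised at B3LYP-D3(BJ)/def2-SVP, comes to 23.1 kcal/mol at B3LYP-D3(BJ)/def2-SVP, 25.2 kcal/mol at M06-2X/def2-TZVP, 25.6 kcal/mol at PBE0-D3(BJ)/def2-SVP and 26.0 kcal/mol at ωB97M-V/def2-TZVP. Two of these values can also be written as shifts from the method that produced the geometries. Set against B3LYP-D3(BJ)/def2-SVP, M06-2X/def2-TZVP//B3LYP-D3(BJ)/def2-SVP raises the barrier, counted from the reactant at its lowest located minimum, by 2.1 kcal/mol, both in electronic energy in the gas phase. In the same way, set against B3LYP-D3(BJ)/def2-SVP, PBE0-D3(BJ)/def2-SVP//B3LYP-D3(BJ)/def2-SVP raises the barrier, counted from the reactant at its lowest located minimum, by 2.5 kcal/mol, both in electronic energy in the gas phase.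

The medium comes last, with two solvents and two continuum models for each. For the polar nitrile solvent, going from the gas phase to a conductor-like polarizable continuum model of acetonitrile at B3LYP-D3(BJ)/def2-SVP, in electronic energy, raises the barrier, counted from the reactant at its lowest located minimum, by 2.0 kcal/mol. The second model of that solvent is the next case: going from the gas phase to the SMD (solvation model based on density) continuum model of acetonitrile at B3LYP-D3(BJ)/def2-SVP, in electronic energy, raises the barrier, counted from the reactant at its lowest located minimum, by 2.6 kcal/mol. The aromatic hydrocarbon solvent follows. Here, going from the gas phase to a conductor-like polarizable continuum model of toluene at B3LYP-D3(BJ)/def2-SVP, in electronic energy, raises the barrier, counted from the reactant at its lowest located minimum, by 1.1 kcal/mol. With the second model, going from the gas phase to the SMD (solvation model based on density) continuum model of toluene at B3LYP-D3(BJ)/def2-SVP, in electronic energy, raises the barrier, counted from the reactant at its lowest located minimum, by 1.7 kcal/mol.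

What remains is where the step leads: to the open chain, with C8 in the ketene unit and the chlorine atom still on C2. The step has a reaction energy in electronic energy between the minima at the two ends of the path at ωB97M-V/def2-TZVP//B3LYP-D3(BJ)/def2-SVP in the gas phase that comes to 2.5 kcal/mol. The path also shows a reaction energy in electronic energy between the minima at the two ends of the path at B3LYP-D3(BJ)/def2-SVP in the gas phase that comes to 1.4 kcal/mol.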